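`O=[N+]([O-])c1ccc(-c2cc[n:4][c:3]([N:2]=[N+:8]=[N-:7])c2)cc1`

Bonds to sort out: N4-N7 has to be made, joining the pyridine nitrogen N4 to the terminal azide nitrogen N7. No bond has to break outright. As drawn: `O=[N+]([O-])c1ccc(-c2cc[n:4][c:3]([N:2]=[N+:8]=[N-:7])c2)cc1>>O=[N+]([O-])c1ccc(-c2cc[n:4]3[n:7][n:8][n:2][c:3]3c2)cc1`.

Reading the left side: N2 hangs on C3, the ring carbon next to N4, and the azide chain runs from N2 through N8 to N7, with a formal plus on N8 and a formal minus on N7. N4 and N7 are the two atoms that get linked, so a ring closes through N4, N7, N8, N2 and C3. On the right, N2 is bonded to C3 and N8, N8 to N2 and N7, and N7 to N8 and N4, while N4 keeps its two ring neighbours and gains the new partner. The product has a five-membered ring of four nitrogens and one carbon, fused to a six-membered ring. As drawn, the formal charges left in the product are those of the nitro group. The nitrophenyl group carries no label in either structure.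

As drawn, from left to right, this step is an azide-tetrazole ring closure.

A note for later: charges are IAO charges and bond orders are Wiberg bond orders in the IAO basis. C3-N2 and N8-N7 link the same atoms on both sides of the arrow, and in the calculation their bond orders change, C3-N2 up and N8-N7 down.

For the numbers from here on, the level is B3LYP-D3(BJ)/def2-SVP in the gas phase and the energies are given in electronic energy, unless something else is named; a barrier is counted from the minimum at the reactant end of the path.

How many stages does this take? The path has a single stage. Where does the transition state lie? The transition state comes at 48% of the stretch of the path in which the bonds change. And how does that position read in terms of the bond changes? Judged by how far the bond changes have come, the transition state is early.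

Now look at N4 and N7 at the top of the climb. At 48% of the stretch of the path in which the bonds change the electronic energy at B3LYP-D3(BJ)/def2-SVP in the gas phase is 20.9 kcal/mol above the minimum at the reactant end of the path, with N4-N7 at 1.97 Å (bond order 0.45).

How high is that top? For this closure the calculation gives a barrier in electronic energy above the minimum at the reactant end of the path at B3LYP-D3(BJ)/def2-SVP in the gas phase that comes to 20.9 kcal/mol. Beside it stands a barrier in electronic energy above the minimum at the reactant end of the path at ωB97M-V/def2-TZVP//B3LYP-D3(BJ)/def2-SVP in the gas phase that comes to 20.3 kcal/mol.

Where along the stretch does N4-N7 reach the midpoint of its change? N4-N7 reaches half of its change at 60% of the stretch of the path in which the bonds change.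

Next stop, same pair of atoms, N4 and N7. At 97% of the stretch of the path in which the bonds change the electronic energy at B3LYP-D3(BJ)/def2-SVP in the gas phase is 6.5 kcal/mol above the minimum at the reactant end of the path, with N4-N7 at 1.44 Å (bond order 1.09). The point at 97% of that stretch is not the path's end: its energy stands 4.6 kcal/mol above the minimum at the product end of the path. The step has a reaction energy in electronic energy between the minima at the two ends of the path at B3LYP-D3(BJ)/def2-SVP in the gas phase that comes to 1.9 kcal/mol. With the geometries unchanged, a better level, ωB97M-V/def2-TZVP, gives this step a reaction energy of -3.6 kcal/mol. In electronic energy the step is therefore downhill, not uphill.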